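What the forecaster had: the two structures, the list of bonds that change, the level and the medium, and the question. What it lacked: every number of the calculation. So my notes start where it started, with the step as drawn: `C=[C:5]([C:2](=O)O)/[CH:4]=[N:8]/C>>C=[C:5]=[CH:4][N:8](C)[C:2](=O)O`.

Reading that off. In the reactant C5 carries the methylene end, the acid group through C2, and C4. C4 is joined to N8 by a double bond, and N8 bears a methyl group. In the product N8 carries C2, the methyl group and C4, so the acid group has moved from carbon to nitrogen in one step. C2-N8 forms and C2-C5 breaks. C5-C4 rises to a double bond and C4-N8 drops to a single bond. At the transition state the reacting atoms C2, C5, C4 and N8 form a ring of four atoms.

Now the forecaster's line of thought, barrier part. The forecaster reasoned that the lone pair on N8 should be nucleophilic and C2 electrophilic. It thought the new bond would then have the character of an addition to a carbonyl, which should help. Against that, the forecaster argued that a strong carbon-carbon sigma bond must break. It reasoned that the conjugation of the acid group would be lost and that a cumulated allene would be less stable than the reactant. The forecaster concluded that these costs should decide the height of the barrier.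

Shape part. The forecaster reasoned that bond making at nitrogen should be comparatively easy and that bond breaking at C5 should be difficult. It expected the product to lie above the reactant. The forecaster pictured the C2-C5 bond stretched and the C2-N8 bond slightly shorter than it. The forecaster concluded that the transition state should be central.

On to the calculation. What follows is electronic energy at ωB97M-V/def2-TZVP on geometries from B3LYP-D3(BJ)/def2-SVP in the gas phase wherever nothing else is named, with each barrier counted from the minimum at the reactant end of the path. The path has a single stage. Going up the path to the saddle point, the barrier in electronic energy above the minimum at the reactant end of the path in the gas phase, always with the saddle point and the minima on both sides as optimised at B3LYP-D3(BJ)/def2-SVP, comes to 58.4 kcal/mol at B3LYP-D3(BJ)/def2-SVP, 60.7 kcal/mol at M06-2X/def2-TZVP and 60.7 kcal/mol at ωB97M-V/def2-TZVP. The blind forecast of 45.0 kcal/mol for the barrier in electronic energy above the minimum at the reactant end of the path at ωB97M-V/def2-TZVP//B3LYP-D3(BJ)/def2-SVP in the gas phase was 15.7 kcal/mol too low.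

Next comes the energy balance of the whole step, where the calculation has a reaction energy in electronic energy between the minima at the two ends of the path at ωB97M-V/def2-TZVP//B3LYP-D3(BJ)/def2-SVP in the gas phase that comes to 10.3 kcal/mol.

Geometry, one bond at a time, starting with the bond that breaks. The optimised reactant has a C2-C5 distance of 1.50 Å at the reactant end of the path, and the saddle point has a C2-C5 distance of 2.05 Å at the transition state. The forecast of 2.05 Å for C2-C5 was exactly right, which counts as a hit.

Then the new bond, which the calculation places at a C2-N8 distance of 1.53 Å. The forecast of 1.92 Å for C2-N8 was 0.39 Å too long. The path ends with a C2-N8 distance of 1.38 Å at the product end of the path.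

That covers distances. For the electronic side of the saddle point, one convention to note: the bond orders are of Wiberg's kind, in the IAO basis and the charges are IAO charges, at B3LYP-D3(BJ)/def2-SVP. Charges go in pairs, reactant beside saddle point. The migrating carbon comes out as C2 with a charge of 0.52 e at the reactant end of the path and C2 with a charge of 0.54 e at the transition state. The atom it leaves appears as C5 with a charge of -0.05 e at the reactant end of the path and C5 with a charge of -0.20 e at the transition state. The atom it lands on appears as N8 with a charge of -0.24 e at the reactant end of the path and N8 with a charge of -0.07 e at the transition state.

Bond orders next. The two bonds of the shift show a C2-N8 bond order of 0.78 and a C2-C5 bond order of 0.41. Along the chain between C5 and N8 the saddle point has a C5-C4 bond order of 1.30 and a C4-N8 bond order of 1.52.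

How far has each bond come? C2-N8 has covered 69% of the way to its product bond order, and C2-C5 has covered 59% of the way to its product bond order. On average the two forming and breaking bonds stand at 64% of their change in bond order, and the calculation adds a synchronicity of 0.92 at the transition state. The blind forecast that the transition state would be central does not hold: the saddle point is late.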